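A: The forecaster saw the structures and the bonds that change, along with the level and the medium, and it saw no number of the calculation. The step as drawn is `C[C:4](=O)[O:3]/[CH:9]=[CH:2]\[C:7](c1ccc(Cl)cc1)=[O:8]>>C[C:4](=O)[O:8]/[C:7](c1ccc(Cl)cc1)=[CH:2]\[CH:9]=[O:3]`.

B: What class of step are we dealing with?

A: The step drawn here, read from left to right, is a 1,5-shift of an acyl group between the two oxygens of an enol ester of a 1,3-dicarbonyl compound.

B: Read me the connections.

A: On the left, C4 is the carbonyl carbon of the acetyl group, and it is bonded to O3. O3 sits on C9, C9 is joined to C2, and C2 is joined to C7. C7 carries the chlorophenyl ring and the ketone oxygen O8. On the right, the acetyl group sits on O8 and the chain ends in an aldehyde.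

B: So which bonds have to change?

A: O8-C4 forms and O3-C4 breaks. In the chain, C7-C2 rises to a double bond and C9-O3 rises to a double bond, while O8-C7 drops to a single bond and C2-C9 drops to a single bond.

B: With only those drawings, what would one expect of the transition state?

A: The forecaster reasoned that reactant and product would be close in character. The forecaster concluded that the transition state should be central, with two partial carbon-oxygen bonds of similar length.

B: How long would those partial bonds be?

A: The forecaster assumed that partial carbon-oxygen bonds at such a transition state would lie near one common value.

B: And what would the barrier have to pay for?

A: The forecaster thought the ketone oxygen O8 would be a weak nucleophile. It reasoned that C4 would have to pyramidalize and give up its ester character. The forecaster judged the chlorine of the chloroaryl group too remote to do more than dampen O8 slightly. The forecaster guessed a barrier from these costs.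

B: Now the calculation. Take the two carbon-oxygen bonds at the ends of the path, then at the saddle point.

A: The path opens with O3-C4 at 1.40 Å at the reactant end of the path and closes with O8-C4 at 1.40 Å at the product end of the path. Next comes O8-C4 at 1.76 Å at the transition state. The forecast of 1.90 Å for O8-C4 was 0.14 Å too long, which counts as a hit.

B: And the bond that leaves the acetyl carbon?

A: The optimised structure has O3-C4 at 1.77 Å. The forecast of 1.94 Å for O3-C4 was 0.17 Å too long. For the electronic description, bond orders are Wiberg bond orders in the IAO basis and charges are IAO charges, at B3LYP-D3(BJ)/def2-SVP.

B: Then where do the two bonds stand by that measure?

A: The calculation finds an O8-C4 bond order of 0.45 at the transition state and an O3-C4 bond order of 0.45. O8-C4 has covered 47% of the way to its product bond order, and O3-C4 has covered 53% of the way to its product bond order.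

B: Does the chain keep pace?

A: Two of its bonds stand at a C7-C2 bond order of 1.32 and a C9-O3 bond order of 1.44. The remaining two stand at an O8-C7 bond order of 1.38 and a C2-C9 bond order of 1.40. The two forming and breaking bonds have made 50% of their change in bond order on average, with a synchronicity of 0.94 at the transition state. The blind forecast that the transition state would be central holds: the saddle point is central.

B: What about the charges on the three atoms that trade partners?

A: The acetyl carbon C4 carries 0.55 e on C4 at the reactant end of the path and 0.55 e on C4 at the transition state. The receiving oxygen has -0.45 e on O8 at the reactant end of the path and -0.40 e on O8 at the transition state. The departing oxygen has -0.32 e on O3 at the reactant end of the path and -0.38 e on O3 at the transition state.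

B: How many stages does the path have?

A: The path has a single stage.

B: That leaves the energies.

A: For those, barriers are counted from the reactant at its lowest located minimum; unless something else is named they are given in electronic energy, in the gas phase, at ωB97M-V/def2-TZVP//B3LYP-D3(BJ)/def2-SVP. Between the two sides of the step stands a reaction energy in electronic energy between the separate, relaxed molecules of the two sides at ωB97M-V/def2-TZVP//B3LYP-D3(BJ)/def2-SVP in the gas phase that comes to 2.7 kcal/mol.

B: And the climb to the saddle point?

A: The climb comes out as a 16.2 kcal/mol barrier in electronic energy above the reactant at its lowest located minimum at ωB97M-V/def2-TZVP//B3LYP-D3(BJ)/def2-SVP in the gas phase. The blind forecast of 28.0 kcal/mol for the barrier in electronic energy above the reactant at its lowest located minimum at ωB97M-V/def2-TZVP//B3LYP-D3(BJ)/def2-SVP in the gas phase was 11.8 kcal/mol too high.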